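`O=C(c1cccc[c:5]1-[c:4]1[n:8][o:6][c:2](=O)[o:3]1)C(F)(F)F`

Start with what is bonded to what, and trust nothing further. The aryl carbon C5 carries C4 of the heterocycle, and the ring carbon next to C5 carries a trifluoroacetyl group. C4 is joined to N8 and O3. C2 sits between O3 and O6 and bears a carbonyl oxygen, and O6 is joined to N8. The heterocycle is a five-membered ring. The step as drawn is `O=C(c1cccc[c:5]1-[c:4]1[n:8][o:6][c:2](=O)[o:3]1)C(F)(F)F>>O=C(c1cccc[c:5]1[N:8]=[C:4]=[O:3])C(F)(F)F.O=[C:2]=[O:6]`. The step drawn here, read from left to right, is a loss of carbon dioxide from a dioxazolone to an isocyanate (the Lossen type). Setting the two sides against each other, C5-N8 forms, while C5-C4, N8-O6 and C2-O3 break. C2 leaves with O6 as carbon dioxide, and O3 stays on C4 in the isocyanate.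

From these structures the forecaster reasoned that the weak N8-O6 bond would be the trigger. It expected the extrusion of carbon dioxide to dominate the saddle, with the aryl group still firmly on C4. The forecaster argued that cleavage of N8-O6 would set the barrier. C5-C4 should break and C5-N8 should form on the descent behind the saddle, so the path should run in two stages: carbon dioxide loss, then aryl shift. The saddle should sit early, since the ring bonds should be only partly broken and the migrating group should not yet have moved.

Now to the calculation, and first its terms. Energies are given in electronic energy at B3LYP-D3(BJ)/def2-SVP in the gas phase, unless something else is named, and a barrier is counted from the minimum at the reactant end of the path. Also, by bond order is meant the Wiberg bond order in the IAO basis, by charge the IAO charge.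

Where on the path does the saddle stand? The transition state comes at 35% of the stretch of the path in which the bonds change. What has become of N8-O6 and C2-O3 there, and what of C5-C4? 35% into the stretch of the path in which the bonds change, the electronic energy at B3LYP-D3(BJ)/def2-SVP in the gas phase stands at 39.4 kcal/mol above the minimum at the reactant end of the path; C5-N8 is 2.15 Å long (bond order 0.16), C5-C4 is 1.54 Å long (0.83), N8-O6 is 1.91 Å long (0.36), C2-O3 is 2.16 Å long (0.18). On the position of the saddle: the blind forecast that the transition state would be early does not hold: judged by how far the bond changes have come, the transition state is central.

How high is that saddle? The calculation gives a barrier of 39.4 kcal/mol in electronic energy above the minimum at the reactant end of the path at B3LYP-D3(BJ)/def2-SVP in the gas phase. Beside it stands a barrier of 42.5 kcal/mol in electronic energy above the minimum at the reactant end of the path at ωB97M-V/def2-TZVP//B3LYP-D3(BJ)/def2-SVP in the gas phase. The blind forecast of 32.0 kcal/mol for the barrier in electronic energy above the minimum at the reactant end of the path at B3LYP-D3(BJ)/def2-SVP in the gas phase was 7.4 kcal/mol too low.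

Do the four bonds change together or one after the other? The blind forecast that C2-O3 would change before C5-C4 along the path holds: along the path C2-O3 changes before C5-C4. And N8-O6, measured against the two bonds at C5? Along the path C5-C4 lags behind N8-O6, and along the path C5-N8 lags behind N8-O6. Is the path split into stages? The blind forecast that the path would run in two stages does not hold: the path has a single stage.

What remains of C5-C4, and what has C5-N8 become, toward the close of the stretch? 98% into the stretch of the path in which the bonds change, the electronic energy at B3LYP-D3(BJ)/def2-SVP in the gas phase stands at 23.5 kcal/mol below the minimum at the reactant end of the path; C5-N8 is 1.43 Å long (bond order 0.96), C5-C4 is 2.06 Å long (0.07), N8-O6 is 2.74 Å long (0.00), C2-O3 is 2.58 Å long (0.01). Note that the point at 98% of that stretch is not the path's end: its energy stands 29.7 kcal/mol above the minimum at the product end of the path. Overall the calculation finds a reaction energy of -53.2 kcal/mol in electronic energy between the minima at the two ends of the path at B3LYP-D3(BJ)/def2-SVP in the gas phase.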